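I begin with the drawn molecules. The dipole is `CC(=O)[CH:4]=[N+:5]=[N-:3]`. C4 carries an acetyl group and one hydrogen. N5 is the central nitrogen, with the formal plus charge. N3 is the terminal nitrogen, with the formal minus charge and no substituent. The alkyne is `C[C:6]#[C:1]C1CCC1`. C6 carries a methyl group. C1 carries a cyclobutyl ring.

The ends of the dipole are C4 and N3, and the alkyne offers two carbons. That gives two ways to join them, and I take them one at a time. Path 2 is `CC(=O)[CH:4]=[N+:5]=[N-:3].C[C:6]#[C:1]C1CCC1>>CC(=O)[C@@H:4]1[N:5]=[N:3][C:6](C)=[C:1]1C1CCC1`. Here C4-C1 forms and N3-C6 forms. The cyclobutyl ring ends up on the ring carbon joined to C4, and the methyl group ends up on the ring carbon joined to N3. Path 1 is `CC(=O)[CH:4]=[N+:5]=[N-:3].C[C:6]#[C:1]C1CCC1>>CC(=O)[C@H:4]1[N:5]=[N:3][C:1](C2CCC2)=[C:6]1C`. Here C4-C6 forms and N3-C1 forms. The methyl group now sits on the carbon joined to C4, and the cyclobutyl ring sits on the carbon joined to N3. On each path two bonds form, C4-N5 drops to a single bond, C1-C6 drops from a triple to a double bond, and a five-membered ring closes with N5 and N3 in it.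

Which way should it go from the structures alone? The forecaster reasoned that the acetyl group would make the dipole electron-poor. The forecaster expected that the filled orbital of the alkyne would meet the empty orbital of the dipole, whose largest lobe would sit on C4. The forecaster thought that the cyclobutyl group would place the larger lobe of the filled orbital on C6. The forecaster argued that C1 would also be better accommodated beside the bare N3 than beside the substituted C4. The forecaster expected that path 1 would have the lower barrier.

Unless the sentence names something else, read every energy as electronic energy at ωB97M-V/def2-TZVP on geometries from B3LYP-D3(BJ)/def2-SVP in the gas phase and every barrier as measured from the separated molecules. For the barriers, the blind forecast that path 1 would have the lower barrier does not hold: the barrier in electronic energy above the separated molecules at ωB97M-V/def2-TZVP//B3LYP-D3(BJ)/def2-SVP in the gas phase on path 2, 18.9 kcal/mol, and that on path 1, 19.7 kcal/mol, are about the same. As one gap, the barrier in electronic energy above the separated molecules at ωB97M-V/def2-TZVP//B3LYP-D3(BJ)/def2-SVP in the gas phase of path 1 and that of path 2 lie 0.8 kcal/mol apart, which counts as about the same. Path 2 and path 1 lie too close to name a winner.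

Now I look inside the two transition states. In each, the reacting atoms form a ring of five atoms. Each is s-trans: the carbonyl oxygen lies on the side of its bond to C4 away from the double bond C4-N5. The bond orders are of Wiberg's kind, in the IAO basis and the charges are IAO charges, at B3LYP-D3(BJ)/def2-SVP. The transition state is early in both paths. Side by side, the two paths are about the same in the mean share of their change in bond order that the two forming bonds have made, the charge on C4, the charge on N3 and the synchronicity, all at the transition state.

I turn to the two alkyne carbons, where the substituents differ. In the calculation, path 2 has -0.07 e on C1 at the transition state of path 2 and -0.07 e on C6. Path 1 has -0.06 e on C6 at the transition state of path 1 and -0.08 e on C1.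

Next I go to the far end of each path, the ring products `CC(=O)[C@@H]1N=NC(C)=C1C1CCC1` and `CC(=O)[C@H]1N=NC(C2CCC2)=C1C`. The reaction energy in electronic energy between the separate, relaxed molecules of the two sides at ωB97M-V/def2-TZVP//B3LYP-D3(BJ)/def2-SVP in the gas phase on path 2, -49.4 kcal/mol, and that on path 1, -49.4 kcal/mol, are about the same.

One more pair of barriers remains, from the functional and basis set of the geometries. Path 2 shows a 14.6 kcal/mol barrier in electronic energy above the separated molecules at B3LYP-D3(BJ)/def2-SVP in the gas phase on path 2. Path 1 shows a 15.6 kcal/mol barrier in electronic energy above the separated molecules at B3LYP-D3(BJ)/def2-SVP in the gas phase on path 1.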